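`[H]/N=[C:1](\[N:5](C)O)[NH:9][CH2:4]C`

Three nitrogens sit on C1 in the reactant, an ethyl group sits on N9, and a methyl group and a hydroxyl group sit on N5: `[H]/N=[C:1](\[N:5](C)O)[NH:9][CH2:4]C>>C[N:5](O)[CH2:4]C.N=[C:1]=[NH:9]`. A carbon-nitrogen bond forms, two carbon-nitrogen bonds break and a carbon-nitrogen single bond becomes a double bond: this pattern the step shares with the other members of its class, steps that start from one molecule, all from a public data set, all recomputed alike. Membership goes by the changing bonds and by which of them share an atom, not by what else the molecule bears; the largest member has 10 non-hydrogen atoms. The reactant `[H]/N=[C:1](/[NH:9][CH2:4]C)[N:5](C)O` is one neutral molecule with no ring. C1 is joined to N5 and N9 by single bonds and to its third nitrogen, which bears one hydrogen, by a double bond. N9 carries one hydrogen besides the ethyl group, and the methylene carbon of that group, C4, is the atom bonded to N9; C4 also bears two hydrogens and a methyl group. N5 carries no hydrogen. The C4-N9 bond breaks, the N5-C1 bond breaks and the C4-N5 bond forms, all in the same step, and the N9-C1 bond rises to a double bond. At the saddle point C1, N5, C4 and N9 make up a ring of four atoms. The new C4-N5 bond gives `C[CH2:4][N:5](C)O`, in which N5 bears the ethyl, methyl and hydroxyl groups. The other product, `N=[C:1]=[NH:9]`, has C1 doubly bonded to two nitrogens, each of which bears one hydrogen. On geometries from B3LYP-D3(BJ)/def2-SVP throughout: electronic energies in the gas phase, with barriers from the minimum at the reactant end of the path. +3.6 kcal/mol: by so much this step's barrier moves from B3LYP-D3(BJ)/def2-SVP, 80.2 kcal/mol, to ωB97M-V/def2-TZVP, 83.8 kcal/mol. Over 162 steps of the class, computed alike, that change has a median of +0.1 kcal/mol; its middle eight tenths run from -2.4 kcal/mol to +4.5 kcal/mol: this step lies inside that span. The class's median move is small, +0.1 kcal/mol, so it is the allowance that counts; what carries over to a next step computed alike is the barrier at B3LYP-D3(BJ)/def2-SVP plus the class's median, with an allowance of 4.4 kcal/mol, as an estimate of the barrier at ωB97M-V/def2-TZVP: of the steps counted, eight of ten or more bear that out. Left as it stands, this step's 80.2 kcal/mol at B3LYP-D3(BJ)/def2-SVP lies 3.6 kcal/mol from its barrier at ωB97M-V/def2-TZVP; once the median is added the distance is 3.5 kcal/mol (the sum: 80.3 kcal/mol): within the allowance. This step belongs to the 162 steps counted.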